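How high is the barrier in this step, `O=C[C:6]1=[CH:10][CH2:9][S:3](=O)(=O)[CH2:2][CH:7]=[CH:5]1>>O=C/[C:6]([CH:10]=[CH2:9])=[CH:5]/[CH:7]=[CH2:2].O=[S:3]=O`, and what does its transition state look like?

Good question, and we will take it slowly, from the drawing outward. On seeing these structures, the forecaster thought that S3 would leave the ring as sulfur dioxide with C2-S3 and C9-S3 breaking in one motion. Before we follow that thought, read the left side with me. The ring has seven atoms: S3 is joined to C2 and C9, C2 to C7, C7 by a double bond to C5, C5 to C6, C6 by a double bond to C10, and C10 back to C9. Two oxygens sit on S3, and the formyl group sits on C6. On the right side the chain is open, with C9-C10, C6-C5 and C7-C2 drawn double and C10-C6 and C5-C7 drawn single, and sulfur dioxide stands apart from it. As drawn, from left to right, this step is a cheletropic loss of sulfur dioxide from a 2,7-dihydrothiepine 1,1-dioxide to a hexa-1,3,5-triene whose middle double bond is cis along the chain.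

Now the reasoning about the two breaking bonds. C9 is joined to C10, and C10 is doubly bonded to C6, the carbon with the formyl group. The forecaster reasoned that negative or radical character at a stretching C9-S3 should spread through C10 and C6 into the carbonyl oxygen. It expected C2-S3 to have no such outlet, with only the unsubstituted carbon C5 beyond C7. The forecaster concluded that C9-S3 should be clearly longer than C2-S3 at the transition state, with both bonds still short of fully broken.

Then the height of the climb. The forecaster reasoned that a ring giving way to a conjugated chain and a small stable gas molecule should have a large driving force. It also thought the seven-membered ring should be able to twist into the geometry the process wants, and it expected both points to ease the barrier. On the look of the transition state, the forecaster reasoned that so exothermic a step should place it before the midpoint of bond breaking, but it judged that the stretching of both bonds should make it central.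

Now let us open the calculation, beginning with energy. Unless something else is named, an energy here is an electronic energy at ωB97M-V/def2-TZVP on geometries from B3LYP-D3(BJ)/def2-SVP in the gas phase, and a barrier is counted from the reactant at its lowest located minimum. For the step as a whole, the calculation has a reaction energy in electronic energy between the separate, relaxed molecules of the two sides at ωB97M-V/def2-TZVP//B3LYP-D3(BJ)/def2-SVP in the gas phase that comes to 20.1 kcal/mol. At this level the step is uphill in electronic energy, so the forecaster's guess of an exothermic step with a large driving force does not hold. Several functionals can be laid beside each other for the climb itself. With the saddle point and the minima on both sides kept as optimised at B3LYP-D3(BJ)/def2-SVP, the barrier in electronic energy above the reactant at its lowest located minimum in the gas phase comes to 20.7 kcal/mol at B3LYP-D3(BJ)/def2-SVP, 25.9 kcal/mol at B3LYP-D3(BJ)/def2-TZVP, 35.2 kcal/mol at M06-2X/def2-TZVP, 36.9 kcal/mol at ωB97X-D/def2-TZVP and 37.9 kcal/mol at ωB97M-V/def2-TZVP. The blind forecast of 31.0 kcal/mol for the barrier in electronic energy above the reactant at its lowest located minimum at ωB97M-V/def2-TZVP//B3LYP-D3(BJ)/def2-SVP in the gas phase was 6.9 kcal/mol too low.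

What happens to the climb in a surrounding medium? Going from the gas phase to the SMD (solvation model based on density) continuum model of acetonitrile at B3LYP-D3(BJ)/def2-SVP, in electronic energy, raises the barrier, counted from the reactant at its lowest located minimum, by 1.8 kcal/mol. Going from the gas phase to the SMD (solvation model based on density) continuum model of toluene at B3LYP-D3(BJ)/def2-SVP, in electronic energy, moves the barrier, counted from the reactant at its lowest located minimum, by 0.8 kcal/mol, which counts as about the same.

Next comes the geometry, which you can follow bond by bond. In the ring, the path starts from C9-S3 at 1.85 Å at the reactant end of the path and C2-S3 at 1.85 Å. The saddle point itself, with a single imaginary frequency of 243i cm-1, has C9-S3 at 2.45 Å at the transition state. The forecast of 2.50 Å for C9-S3 was 0.05 Å too long, which counts as a hit. Its partner bond stands at C2-S3 at 2.36 Å. The forecast of 2.30 Å for C2-S3 was 0.06 Å too short, which counts as a hit. Put side by side, C2-S3 at the transition state, 2.36 Å, is shorter than C9-S3, 2.45 Å.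

How far have the bonds come along the way? By bond order is meant the Wiberg bond order in the IAO basis, by charge the IAO charge, at B3LYP-D3(BJ)/def2-SVP. The two breaking bonds show C9-S3 with a bond order of 0.23 at the transition state and C2-S3 with a bond order of 0.27. Along the chain, the saddle point has C9-C10 with a bond order of 1.56, C7-C2 with a bond order of 1.50 and C6-C5 with a bond order of 1.43. Its two remaining bonds are C10-C6 with a bond order of 1.27 and C5-C7 with a bond order of 1.36. On sulfur, the charge goes from 1.91 e on S3 at the reactant end of the path to 1.48 e on S3 at the transition state.

Now the motion itself. The path runs in one stage, and along the path C9-S3 and C2-S3 change together. Across the imaginary mode, C9-S3 makes up 41% of the stretching of the two breaking bonds in the imaginary mode and C2-S3 makes up 59% of the stretching of the two breaking bonds in the imaginary mode. The optimised structure has a synchronicity of 0.98 at the transition state, and at the transition state, C9-S3 and C2-S3 are about equally far along.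

The remaining question is how far along the path that structure lies. C9-S3 stands at 68% of its change in bond order at the transition state, and C2-S3 stands at 66% of its change in bond order. On average the two breaking bonds stand at 67% of their change in bond order. The blind forecast that the transition state would be central does not hold: the saddle point is late.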